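Let us put the starting molecule on the board, `Clc1cccc([C@H:4]2[CH:9]=[CH:6][CH:5]=[CH:1]2)c1`, and read what sits where. There is a ring of five carbons holding two double bonds, and a benzene ring that carries a chlorine in the meta position. The aryl group hangs on C4, and C4 is the one saturated carbon of the small ring. It also bears the hydrogen H4. On either side of C4 stand C9 and C1, each the end of a double bond as drawn, and C6 and C5 close the ring on the side opposite.

Now the product, `Clc1cccc([C:4]2=[CH:9][CH:6]=[CH:5][CH2:1]2)c1`. Here the former H4 sits on C1, the neighbour of C4, and C1 has become the saturated carbon. That tells us what must happen to the hydrogen: H4-C4 breaks and H4-C1 forms. The carbon skeleton is rewritten around it. C4-C9 rises to a double bond, and so does C6-C5. C9-C6 drops to a single bond, and so does C5-C1. The aryl group now stands on a double-bonded carbon, next to the new methylene position.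

So we have one hydrogen moving between two adjacent ring carbons. What do we want to learn? How high is the climb? Where on the way does the transition state lie? Does the whole rearrangement go through in a single sweep, or is there a pause? And where does the hydrogen stand between its two carbons as we go along?

Two conventions for the board, then we walk the path. On the numbers for bonding, charges are IAO charges and bond orders are Wiberg bond orders in the IAO basis. On energies, barriers are counted from the minimum at the reactant end of the path; unless something else is named they are given in electronic energy, in the gas phase, at B3LYP-D3(BJ)/def2-SVP.

We start on the reactant side and keep our eyes on H4 and its distances to C4 and C1. In the calculation, at 23% of the stretch of the path in which the bonds change the electronic energy at B3LYP-D3(BJ)/def2-SVP in the gas phase is 14.3 kcal/mol above the minimum at the reactant end of the path, with H4-C1 at 1.69 Å (bond order 0.09), H4-C4 at 1.14 Å (0.76).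

Next we ask for the top. For the location, the transition state comes at 51% of the stretch of the path in which the bonds change. Seen through the bonds themselves, judged by how far the bond changes have come, the transition state is central.

How are the two bonds to hydrogen placed within that stretch? For the old bond, H4-C4 is half changed at 51% of the stretch of the path in which the bonds change. For the new one, H4-C1 is half changed at 55% of that stretch. As for the shape of the whole event, along the path the bonds change in one stage.

Now we pass over the top and look at the same two distances again on the product side, with the hydrogen between C4 and C1 as our marker. There the computed path shows that at 73% of the stretch of the path in which the bonds change the electronic energy at B3LYP-D3(BJ)/def2-SVP in the gas phase is 15.8 kcal/mol above the minimum at the reactant end of the path, with H4-C1 at 1.18 Å (bond order 0.70), H4-C4 at 1.54 Å (0.17).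

That leaves the height of the climb itself. The path's own level yields a barrier of 23.2 kcal/mol in electronic energy above the minimum at the reactant end of the path at B3LYP-D3(BJ)/def2-SVP in the gas phase. Re-evaluating the energy on the same geometries, we get a barrier of 24.2 kcal/mol in electronic energy above the minimum at the reactant end of the path at ωB97M-V/def2-TZVP//B3LYP-D3(BJ)/def2-SVP in the gas phase.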